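`CC(C)(c1cccc(F)c1)[C:8]#[CH:6].Cl[B:1](Cl)[Cl:4]>>CC(C)(c1cccc(F)c1)/[C:8](=[CH:6]/[B:1](Cl)Cl)[Cl:4]`

`CC(C)(c1cc(F)cc(F)c1)[C:8]#[CH:6].Cl[B:1](Cl)[Cl:4]>>CC(C)(c1cc(F)cc(F)c1)/[C:8](=[CH:6]/[B:1](Cl)Cl)[Cl:4]`

Each of the two reactions drawn here, read from left to right, is a haloboration of an alkyne, boron and the halogen adding to one side over four centres.

What stays the same in both reactions is the reagent, boron trichloride, and the working end of the alkyne. Each alkyne is terminal: C6 carries one hydrogen and is triply bonded to C8. C8 is joined to a quaternary carbon, and that carbon bears two methyl groups and a fluorinated benzene ring. In the boron reagent, B1 holds three chlorine atoms, and Cl4 is the one that changes partner.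

The bond changes are the same in the 3-fluorophenyl member and the 3,5-difluorophenyl member. C6-B1 forms, C8-Cl4 forms and B1-Cl4 breaks. The C6-C8 triple bond drops to a double bond.

The one change between the members is on the ring. The 3-fluorophenyl member has a single fluorine meta to the ring carbon attached to the quaternary carbon. The 3,5-difluorophenyl member has a fluorine at both meta positions. No fluorine stands on an atom that gains or loses a bond, or on a neighbour of one. Between C8 and each fluorine-bearing ring carbon lie the quaternary carbon and two ring carbons.

Each product is an alkene. C8 carries Cl4 and the quaternary carbon, while C6 carries its hydrogen and B1, which keeps two chlorine atoms. As drawn, B1 and Cl4 stand on the same side of the double bond.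

The level and the medium stay the same throughout: B3LYP-D3(BJ)/def2-SVP, in the gas phase; both kinds of energy are computed on one set of geometries, optimised at B3LYP-D3(BJ)/def2-SVP, with the harmonic frequencies from there; either member's barrier starts from the separated molecules; two barriers that lie 1.0 kcal/mol or less apart count as too close to call; for the free energies every molecule counts as an ideal gas at 1 atm and 298.15 K; from two separated molecules a barrier in free energy also counts the free motion that is lost when the two move as one at the saddle point, which the electronic energy leaves out.

The 3-fluorophenyl member comes to a barrier of 5.5 kcal/mol in electronic energy, the 3,5-difluorophenyl member to one of 5.9 kcal/mol, a gap of 0.4 kcal/mol: too close to call.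

In free energy, the 3-fluorophenyl member has a barrier of 18.2 kcal/mol and the 3,5-difluorophenyl member one of 19.3 kcal/mol; the gap is 1.1 kcal/mol, and the lower barrier is the 3-fluorophenyl member's.

From electronic energy to free energy the 3-fluorophenyl member's barrier moves by +12.7 kcal/mol and the 3,5-difluorophenyl member's by +13.4 kcal/mol; taken as the 3,5-difluorophenyl member's barrier less the 3-fluorophenyl member's, the gap is +0.4 kcal/mol in electronic energy and +1.1 kcal/mol in free energy, a move of 0.7 kcal/mol.

Among 52 counted pairs that 61 reactions of the class form, 12.6 kcal/mol is the median size of a barrier's move and 0.5 kcal/mol that of a gap's; eight of ten gaps move by 1.0 kcal/mol or less; the order that is called in electronic energy, in 36 pairs, stands in free energy in 34, is turned round in none and is too close to call in 2; this pair is one of those counted.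

Turning to a further pair of the class, the gap in free energy is estimated as the gap in electronic energy, plus or minus 1.0 kcal/mol in eight cases of ten; a single barrier is another matter: its median move, 12.6 kcal/mol, is at least twice the gap's, 0.5 kcal/mol; none of these numbers says how accurate the harmonic treatment is.

This pair's gap moves by 0.7 kcal/mol, within the allowance of 1.0 kcal/mol; in electronic energy the two are too close to call; in free energy the 3-fluorophenyl member has the lower barrier.

How often such an estimate holds was counted on some computed cases of the class; for further cases it may hold less often.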